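The bonds that have to be made and broken, named by their atom labels, stand in the reaction `C/[C:5]([OH:2])=[C:3](\O)[C:4](N)=O>>C[C:5]#[C:3]O.N[C:4](=O)[OH:2]`. The class of this step gathers steps that start from one molecule, drawn from a public data set and recomputed alike, in each of which, as here, a carbon-oxygen bond forms, a carbon-carbon bond breaks, a carbon-oxygen bond breaks and a carbon-carbon double bond becomes a triple bond. The sorting looks at the changing bonds and at which of them share an atom, at nothing beyond in the molecule; the members hold up to 10 non-hydrogen atoms. C4-O2 forms, C3-C4 and C5-O2 break, and C3-C5 rises to a triple bond. The reactant is an enediol that also carries a primary amide. Its amide carbon C4 bears an amino group and an oxo oxygen, and it is joined to C3, one end of the carbon-carbon double bond C3-C5. C3 bears a hydroxyl group of its own. C5, the other end of that double bond, bears a methyl group and the hydroxyl oxygen O2. In the reactant, O2 and C4 are unbonded and stand three bonds apart, along the chain through C5 and C3. At the saddle point the reacting atoms C3, C4, O2 and C5 form a ring of four atoms. One molecule gives two: carbamic acid `N[C:4](=O)[OH:2]`, in which C4 now bears O2 as a hydroxyl group, and the alkyne `C[C:5]#[C:3]O`, whose triple bond is C3-C5 and whose hydroxyl group stands directly on the triple bond at C3. On geometries from B3LYP-D3(BJ)/def2-SVP throughout: electronic energies in the gas phase, with barriers from the minimum at the reactant end of the path. This step's barrier is 92.3 kcal/mol at B3LYP/def2-SVP and 92.6 kcal/mol at B3LYP-D3(BJ)/def2-SVP: it moves by +0.3 kcal/mol. Of its class 87 steps are computed alike: for them that move has a median of +0.1 kcal/mol, and eight of ten lie between -0.6 kcal/mol and +0.7 kcal/mol: this step lies inside that span. In the median the class hardly moves, by +0.1 kcal/mol: what matters is the allowance; the barrier at B3LYP-D3(BJ)/def2-SVP of a next step computed alike is estimated by its barrier at B3LYP/def2-SVP with the class's median added, give or take 0.7 kcal/mol: in the class itself that held for eight of ten or more of the steps. Left as it stands, this step's 92.3 kcal/mol at B3LYP/def2-SVP lies 0.3 kcal/mol from its barrier at B3LYP-D3(BJ)/def2-SVP; once the median is added the distance is 0.2 kcal/mol (the sum: 92.4 kcal/mol): within the allowance. This step is one of the 87 steps counted.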